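What does it take to carry this pair of molecules over its saddle point: `C[C:9](C)=[O+:2][O-:7].CC(C)C1([SH:1])CC1>>CC(C)C1([S:1][C:9](C)(C)[O:2][OH:7])CC1`?

As drawn, from left to right, this step is an addition of the S-H bond of a single thiol molecule across a carbonyl oxide, computed in the gas phase. Partner A is `C[C:9](C)=[O+:2][O-:7]`, which bears O2, O7 and C9, and partner B is `CC(C)C1([SH:1])CC1`, which bears S1 and H1.

Which bonds have to change? Reading the two sides, C9-S1 forms and O7-H1 forms, while S1-H1 breaks. H1 passes from S1 to O7. C9-O2 drops to a single bond, and O2 stays joined to O7.

What sits on or next to the reacting atoms? C9 carries two methyl groups. As drawn, O2 has the formal positive charge and O7 the formal negative charge. Partner B carries a three-membered carbon ring. The ring carbon bonded to S1 also bears an isopropyl group.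

How long are the three bonds at the saddle point? The optimised structure has 2.70 Å for C9-S1 and 1.50 Å for O7-H1 and 1.48 Å for S1-H1 at the transition state, and it has a single imaginary frequency of 393i cm-1. Beside these lengths stand those at the two ends of the path: S1-H1 measuring 1.37 Å at the reactant end of the path, C9-S1 measuring 1.88 Å at the product end of the path and O7-H1 measuring 0.98 Å.

By bond order is meant the Wiberg bond order in the IAO basis, by charge the IAO charge, at B3LYP-D3(BJ)/def2-SVP. How far has each bond come? C9-S1 has made 25% of its change in bond order at the transition state, O7-H1 has made 23% of its change in bond order and S1-H1 has made 22% of its change in bond order. The three forming and breaking bonds have made 23% of their change in bond order on average, and the transition state is early. The same structure has C9-O2 with a bond order of 1.39 at the transition state.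

Do the two bonds to H1 move as a pair? Along the path O7-H1 and S1-H1 change together, and at the transition state, O7-H1 and S1-H1 are about equally far along. What of the path as a whole? Along the path the bonds change in one stage. Which bond carries the motion across the saddle point? O7-H1 makes up 71% of the stretching of the three forming and breaking bonds in the imaginary mode.

Does electron density pass from one partner to the other? The frontier orbitals offer two pairings, and the gap from the HOMO of partner A to the LUMO of partner B at B3LYP-D3(BJ)/def2-SVP, 6.9 eV, is larger than the gap from the HOMO of partner B to the LUMO of partner A at B3LYP-D3(BJ)/def2-SVP, 4.8 eV. At the saddle point the calculation finds a net charge of 0.00 e on partner A at the transition state and a net charge of 0.00 e on partner B at the transition state.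

How high is the saddle point, then? The setting, unless another is named: electronic energy, ωB97M-V/def2-TZVP//B3LYP-D3(BJ)/def2-SVP, the gas phase, with a barrier measured from the separated molecules. For the passage from the complex of the two partners, the calculation puts a 6.1 kcal/mol barrier above the complex of the two partners, in electronic energy at ωB97M-V/def2-TZVP//B3LYP-D3(BJ)/def2-SVP in the gas phase. From the separated molecules, the same saddle point stands at a -1.4 kcal/mol barrier above the separated molecules, in electronic energy at ωB97M-V/def2-TZVP//B3LYP-D3(BJ)/def2-SVP in the gas phase. Counted from the separated molecules this barrier is negative: the two first bind to a complex 7.5 kcal/mol below them, and the saddle point still lies below where they started.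

Where does the step end? Its end point comes with a reaction energy of -41.0 kcal/mol between the separate, relaxed molecules of the two sides, in electronic energy at ωB97M-V/def2-TZVP//B3LYP-D3(BJ)/def2-SVP in the gas phase.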